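A blind forecast of this step has the drawn structures, the list of changing bonds, the level and the medium to work from; it has no computed number at all. The substrate and the pyridone react as drawn: `CC(C)(C)O[C@:9](Oc1ccccc1)([N@@H+:5]1C(C)(C)C[C@@H](C(=O)NCCCNCc2cccs2)C1(C)C)[O-:8].[O:2]=[c:3]1cccc[nH:6]1>>[C@:9]([N:5]1C(C)(C)[C@H](C(NCCCNCc2sccc2)=O)CC1(C)C)(Oc1ccccc1)([OH:8])OC(C)(C)C.[c:3]1(cccc[n:6]1)[OH:2]`. As drawn, the step is a proton relay via 2-pyridone which converts a zwitterionic tetrahedral adduct into the neutral form.

In the substrate, C9 carries four groups: the oxygen of a tert-butoxy group, the oxygen of a phenoxy group, O8 with a formal negative charge, and N5 with a formal positive charge. N5 belongs to a five-membered ring and bears H5. The two ring carbons bonded to N5 each carry two methyl groups. Another ring carbon bears a side chain with an amide group, a three-carbon chain, a secondary amine and a thiophene ring. The pyridone has H6 on its ring nitrogen N6, and O2 is doubly bonded to C3, the ring carbon next to N6. Two bonds form, O8-H6 and H5-O2, and two break, N5-H5 and N6-H6. In the products N5 is neutral, O8 carries the former H6, and O2 carries the former H5 as a hydroxyl group on the pyridine ring. Neither product bears a formal charge.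

The forecaster reasoned that the charge-separated substrate was very unfavourable in the gas phase. It pictured the oxyanion as a strong base right beside a strong acid. Neutralisation should be strongly downhill even after the cost of tautomerising the pyridone. The forecaster expected the barrier to come only from reorganising the partners and moving the protons. The forecaster expected the two proton transfers to differ at the saddle point. The alkoxide should be the stronger driving force, so H6 should be largely on O8 there. O8-H6 should be only slightly longer than a normal hydroxyl bond. N5 was thought to give up H5 only once O2 had become anion-like. H5 should stay nearer N5 than O2 in the transition structure.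

For the energies that now come, values are gas-phase electronic energy, counted from the minimum on the reactant side; in that minimum the molecules lie together as one complex. A neural network potential named OrbMol v2 yielded energies and coordinates. Across the step, the calculation yields a 0.0 kcal/mol reaction energy between the minima at either end, where the products lie together as one complex. At this level, and between these complexes, the guess that neutralisation would be strongly downhill did not hold. As for the climb, this step carries a barrier of 8.0 kcal/mol. The blind forecast of 3.0 kcal/mol for the barrier ended up 5.0 kcal/mol too low. The barrier is counted from one conformer and arrangement of the partners, and a lower one is not ruled out.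

Turning to the geometry, the two bonds that break appear as N5-H5 at 1.04 Å at the reactant end and N6-H6 at 1.04 Å at the start of the path. The two bonds that form appear as O8-H6 at 1.00 Å in the path's last minimum and H5-O2 at 0.99 Å in the path's last minimum. Between these pictures lies the saddle point. N6-H6 in the transition state, 1.50 Å, is longer than N5-H5, 1.20 Å. The bond orders are of Wiberg's kind, by GFN2-xTB. For the new bonds the same structure gives a bond order of 0.64 for O8-H6 at the transition state and a bond order of 0.33 for H5-O2. For the breaking bonds it gives a bond order of 0.54 for N5-H5 and a bond order of 0.22 for N6-H6. Beside these stand a bond order of 1.08 for C9-O8 and a bond order of 1.32 for O2-C3. At O8 the computed structure shows O8-H6 measuring 1.07 Å at the transition state. The forecast of 1.10 Å for O8-H6 was 0.03 Å too long. The distance to O2 comes out as H5-O2 at 1.33 Å at the saddle point. The forecast of 1.45 Å for H5-O2 lay 0.12 Å too long. The potential stands in for ωB97M-V/def2-TZVPD. The energy of the saddle point was lowered by three tenths of a kcal/mol, to agree with DFT on related steps. Zero-point energy is missing from the electronic energies, while a hydrogen moves in this step.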